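How far along its path does the saddle point of the step `[CH:3]#[N+:6][NH-:2].O=C1N(C2CC2)C(=O)[CH:4]=[CH:9]1>>O=C1N(C2CC2)C(=O)[C@H:4]2[NH:2][N:6]=[CH:3][C@@H:9]12` lie, and where does that stand among the steps of its class?

Two bonds have to be made, C3-C9 and N2-C4, while C3-N6 goes from a triple bond to a double bond and C9-C4 drops to a single bond. The step drawn here, read from left to right, is a 1,3-dipolar cycloaddition of a nitrile imine to an alkene.

No bond is drawn as broken outright: each of the two changed bonds stays in place between its atoms, with a bond order that the drawn structures show as reduced by one.

The nitrile imine is `[CH:3]#[N+:6][NH-:2]`. Its carbon end, C3, bears one hydrogen and is triply bonded to N6, which carries the formal positive charge. N6 is joined to N2, which bears one hydrogen and the formal negative charge. C3 and N2 are the two ends of this chain of three atoms, and each carries hydrogen as its one substituent.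

The alkene is `O=C1N(C2CC2)C(=O)[CH:4]=[CH:9]1`. The double bond between C4 and C9 lies in a five-membered imide ring. Each of C4 and C9 bears one hydrogen and is bonded to a carbonyl carbon of that ring. The two carbonyl carbons flank the ring nitrogen, and a cyclopropyl group stands on that nitrogen, which takes no part in the bond changes. As drawn, the alkene is symmetrical, with C4 and C9 carrying the same groups.

Each new bond joins one end of the chain to one alkene carbon: C3 goes to C9, and N2 goes to C4. At the saddle point the reacting atoms C3, N6, N2, C4 and C9 form a ring of five atoms, with C3-C9 and N2-C4 as the two bonds in the making.

The product is `O=C1[C@H:4]2[NH:2][N:6]=[CH:3][C@H:9]2C(=O)N1C1CC1`. There C3, N6, N2, C4 and C9 make up a new five-membered ring, which shares C9-C4 with the imide ring. The formal charges are gone. N2 keeps its hydrogen, C3 keeps its hydrogen and has a double bond to N6, and C4 and C9 are stereocentres, each with one hydrogen.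

How far a bond has come means the share that it has made of its change in Wiberg bond order between the path's two ends; energies are electronic, at B3LYP-D3(BJ)/def2-SVP, in the gas phase, counted from the complex of the two partners. This step's barrier is 4.9 kcal/mol and its reaction energy -57.5 kcal/mol. The saddle point in numbers: C3-C9 2.33 Å (bond order 0.24) and N2-C4 2.38 Å (bond order 0.22). There the two forming bonds have come 23% of their way on the mean; in its class, 273 steps computed alike, the median is 23% and eight of ten lie between 19% and 26%: this step lies inside that span. These steps split at their median reaction energy, -56.0 kcal/mol: the more downhill half has its saddle points at a median of 22%, the other half at 25%: in this class the bonds have come less far at the saddle points of the more downhill steps; this step is of the more downhill half. Beside two other classes computed alike, from the most downhill on, each with its median reaction energy and the median of how far the bonds have come at its saddle points: this step's own class, 273 steps: -56.0 kcal/mol, 23%; 209 steps of the kind a four-electron ring opening of a 2H-oxete: -27.6 kcal/mol, 48%; 128 steps of the kind a loss of dihydrogen from a five-membered ring (a 1,4-elimination across the ring): +10.1 kcal/mol, 47%. A next step of this step's class has 4 points to allow for around the class's median: eight of ten or more of its steps keep within that; less far the more downhill that next step is.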